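In the step `C[C@H:7]1[CH2:1]C[C@:8]1(C)[O:4]O>>C[C@H:7]([O:4]O)[C:8]1(C)C[CH2:1]1`, the reactant is a cyclobutane with three substituents: C8 bears a methyl group and a hydroperoxy group, whose inner oxygen is O4, and its ring neighbour C7 bears a methyl group and one hydrogen. In this step, as in every member of its class, a carbon-carbon bond forms, a carbon-oxygen bond forms, a carbon-carbon bond breaks and a carbon-oxygen bond breaks; the members are steps that start from one molecule, all from two public data sets and recomputed here. For the class it counts which bonds change and which of them share an atom, nothing else in the molecule; no member has more than 10 non-hydrogen atoms. The ring of the reactant runs from C7 through C1 and an unlabelled methylene carbon to C8, which closes back onto C7. C1 is itself a methylene carbon, with two hydrogens. O4 is bonded to C8 and to the outer oxygen, which ends in a hydrogen. C7-C1 breaks and C8-O4 breaks; in the same step C8-C1 forms and C7-O4 forms. At the saddle point the reacting atoms C1, C7, C8 and O4 form a ring of four atoms. The product is a cyclopropane: C8, C1 and the unlabelled methylene carbon make up the new three-membered ring, C8 bears a methyl group and C7 as a side chain, and C7 now bears the hydroperoxy group through O4. The reactant is drawn with a defined configuration at C7 and C8, the product at C7 alone. The two barriers are taken from the minimum at the reactant end of the path; one level serves throughout, B3LYP-D3(BJ)/def2-SVP in the gas phase, for geometries and harmonic frequencies too; in this class one molecule passes through the saddle point. Vibrations keep half a quantum each even at absolute zero: the zero-point energy; its change on the way to the saddle point goes into the barrier. This step's barrier: 84.9 kcal/mol in electronic energy, 81.0 kcal/mol with zero-point energy; the correction is -3.9 kcal/mol. The class is counted over 92 steps: their median correction is -4.3 kcal/mol, and four in five of them fall between -5.2 kcal/mol and -3.1 kcal/mol; the step told here lies inside that range. An estimate for a further step of the class: its electronic barrier with 4.3 kcal/mol taken off, give or take 1.2 kcal/mol; at least four counted steps in five bear that out. 84.9 kcal/mol less 4.3 kcal/mol leaves 80.6 kcal/mol; computed: 81.0 kcal/mol; the gap, 0.4 kcal/mol, lies inside the margin.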